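On the left of `C[C@H:9]1[CH:6]=[C:7](C2CCC2)[CH2:4][C:2]1=[O:3]>>C/[CH:9]=[CH:6]/[C:7](C1CCC1)=[CH2:4].[C-:2]#[O+:3]` stands a five-membered ring ketone, with the carbonyl carbon C2 carrying O3 and flanked by two ring carbons. On one side of C2 stands C9, which bears a methyl group and a hydrogen; on the other stands C4, a methylene. C6 and C7 are joined by the ring double bond, and C7 bears the cyclobutyl group. On the right, C2 and O3 stand apart as a separate molecule, and the remaining carbons form an open chain.

The step drawn here, read from left to right, is a cheletropic loss of carbon monoxide from a cyclic ketone to a diene.

Two bonds break, C9-C2 and C4-C2. C9-C6 rises to a double bond, C7-C4 rises to a double bond, and C6-C7 drops to a single bond. C2-O3 is drawn as a triple bond on the right. The methyl group stays on C9 and the cyclobutyl group on C7.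

The saddle point and the minima on both sides were optimised at B3LYP-D3(BJ)/def2-SVP, and each other level here is a single point on those geometries. How high is this saddle point above the ketone, what does the whole step cost, and how much do these numbers differ from level to level?

Barriers are counted from the reactant at its lowest located minimum; unless something else is named they are given in electronic energy, in the gas phase, at B3LYP-D3(BJ)/def2-SVP. The calculation finds a barrier in electronic energy above the reactant at its lowest located minimum at B3LYP-D3(BJ)/def2-SVP in the gas phase that comes to 52.5 kcal/mol. The whole step comes out as a reaction energy of 28.5 kcal/mol in electronic energy between the separate, relaxed molecules of the two sides at B3LYP-D3(BJ)/def2-SVP in the gas phase.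

What does M06-2X/6-31G(d) give for the same saddle point? On those geometries the answer is a barrier in electronic energy above the reactant at its lowest located minimum at M06-2X/6-31G(d)//B3LYP-D3(BJ)/def2-SVP in the gas phase that comes to 54.4 kcal/mol. For the whole step there is a reaction energy of 27.3 kcal/mol in electronic energy between the separate, relaxed molecules of the two sides at M06-2X/6-31G(d)//B3LYP-D3(BJ)/def2-SVP in the gas phase. In electronic energy in the gas phase, the change from B3LYP-D3(BJ)/def2-SVP to M06-2X/6-31G(d)//B3LYP-D3(BJ)/def2-SVP raises the barrier, counted from the reactant at its lowest located minimum, by 1.9 kcal/mol.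

The next question goes to PBE0-D3(BJ)/def2-SVP: what does it give for the two quantities? The saddle point now stands at a barrier in electronic energy above the reactant at its lowest located minimum at PBE0-D3(BJ)/def2-SVP//B3LYP-D3(BJ)/def2-SVP in the gas phase that comes to 59.5 kcal/mol. The ketone and its products are separated by a reaction energy of 38.8 kcal/mol in electronic energy between the separate, relaxed molecules of the two sides at PBE0-D3(BJ)/def2-SVP//B3LYP-D3(BJ)/def2-SVP in the gas phase. In electronic energy in the gas phase, the change from B3LYP-D3(BJ)/def2-SVP to PBE0-D3(BJ)/def2-SVP//B3LYP-D3(BJ)/def2-SVP raises the barrier, counted from the reactant at its lowest located minimum, by 7.0 kcal/mol.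

The basis set changes last: what does PBE0-D3(BJ)/def2-TZVP give for the same saddle point? On those geometries the answer is a barrier in electronic energy above the reactant at its lowest located minimum at PBE0-D3(BJ)/def2-TZVP//B3LYP-D3(BJ)/def2-SVP in the gas phase that comes to 56.0 kcal/mol. The whole step comes out as a reaction energy of 33.4 kcal/mol in electronic energy between the separate, relaxed molecules of the two sides at PBE0-D3(BJ)/def2-TZVP//B3LYP-D3(BJ)/def2-SVP in the gas phase. In electronic energy in the gas phase, the change from B3LYP-D3(BJ)/def2-SVP to PBE0-D3(BJ)/def2-TZVP//B3LYP-D3(BJ)/def2-SVP raises the barrier, counted from the reactant at its lowest located minimum, by 3.5 kcal/mol. Outside that comparison, ωB97M-V/def2-TZVP, which benchmarks usually find more accurate, gives this step a reaction energy of +24.2 kcal/mol on the same geometries. ωB97M-V/def2-TZVP also gives this step a barrier of 55.5 kcal/mol, though there it is not clearly the better level.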